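Question: how high is the barrier for the addition of `C=[O+][O-]` to `COC(C=O)OC`, and what does that number depend on?

Start from the structures as drawn. In `[O+:7]([O-:9])=[CH2:3]` the methylene carbon C3 is doubly bonded to O7, which carries the formal positive charge, and O7 is bonded to the terminal O9, which carries the formal negative charge. In `COC(OC)[CH:8]=[O:1]` the aldehyde carbon C8 bears one hydrogen, the doubly bonded O1 and a carbon that carries two methoxy groups. The product `COC(OC)[C@@H:8]1[O:9][O:7][CH2:3][O:1]1` holds a ring of five atoms, three of them oxygen. To get there, C3-O1 forms and O9-C8 forms, while C3-O7 drops to a single bond and O1-C8 drops to a single bond.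

The forecaster reasoned that the charged ends of the two molecules pair up well. It thought that the two oxygens of the acetal group should make C8 a better target for O9. The forecaster argued that the small groups on both partners would cost nothing on approach, and it reasoned that the three-atom partner starts high in energy. A very small positive barrier was therefore expected. For the reaction energy, the forecaster reasoned that two new sigma bonds would be paid for only by one pi bond and the weak bonding of the high-energy partner, so that a large release of energy should follow.

A convention is needed before any value: energies are given in electronic energy at ωB97M-V/def2-TZVP//B3LYP-D3(BJ)/def2-SVP in the gas phase, unless something else is named, and a barrier is counted from the separated molecules. For this saddle point, with its ring of five reacting atoms, the calculation finds a barrier in electronic energy above the separated molecules at ωB97M-V/def2-TZVP//B3LYP-D3(BJ)/def2-SVP in the gas phase that comes to -11.6 kcal/mol. On the height of the saddle point, the blind forecast of 3.0 kcal/mol for the barrier in electronic energy above the separated molecules at ωB97M-V/def2-TZVP//B3LYP-D3(BJ)/def2-SVP in the gas phase came out 14.6 kcal/mol too high. The ring closure comes with a -61.2 kcal/mol reaction energy in electronic energy between the separate, relaxed molecules of the two sides at ωB97M-V/def2-TZVP//B3LYP-D3(BJ)/def2-SVP in the gas phase. The blind forecast of -48.0 kcal/mol for the reaction energy in electronic energy between the separate, relaxed molecules of the two sides at ωB97M-V/def2-TZVP//B3LYP-D3(BJ)/def2-SVP in the gas phase came out 13.2 kcal/mol too high.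

Now the same geometries at other levels: the barrier in electronic energy above the separated molecules in the gas phase, always with the saddle point and the minima on both sides as optimised at B3LYP-D3(BJ)/def2-SVP, comes to -13.0 kcal/mol at B3LYP-D3(BJ)/def2-SVP, -11.2 kcal/mol at M06-2X/def2-TZVP, -11.5 kcal/mol at ωB97X-D/def2-SVP, -7.9 kcal/mol at ωB97X-D/def2-TZVP and -11.6 kcal/mol at ωB97M-V/def2-TZVP. Against the geometry's own level, going from B3LYP-D3(BJ)/def2-SVP to ωB97X-D/def2-SVP//B3LYP-D3(BJ)/def2-SVP, in electronic energy in the gas phase, raises the barrier, counted from the separated molecules, by 1.4 kcal/mol. With another functional, going from B3LYP-D3(BJ)/def2-SVP to M06-2X/def2-TZVP//B3LYP-D3(BJ)/def2-SVP, in electronic energy in the gas phase, raises the barrier, counted from the separated molecules, by 1.8 kcal/mol. In the third case, going from B3LYP-D3(BJ)/def2-SVP to ωB97X-D/def2-TZVP//B3LYP-D3(BJ)/def2-SVP, in electronic energy in the gas phase, raises the barrier, counted from the separated molecules, by 5.0 kcal/mol.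

The medium comes at the end. For toluene, going from the gas phase to a conductor-like polarizable continuum model of toluene at B3LYP-D3(BJ)/def2-SVP, in electronic energy, raises the barrier, counted from the separated molecules, by 1.6 kcal/mol. For acetonitrile, going from the gas phase to a conductor-like polarizable continuum model of acetonitrile at B3LYP-D3(BJ)/def2-SVP, in electronic energy, raises the barrier, counted from the separated molecules, by 3.3 kcal/mol.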